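The acetyl member is drawn as `CC(=O)[C:9]1=[CH:5][C@H:7](C)[S:6](=O)(=O)[CH2:2]1>>CC(=O)[C:9](/[CH:5]=[CH:7]/C)=[CH2:2].O=[S:6]=O`, and the fluoro member as `C[C@@H:7]1[CH:5]=[C:9](F)[CH2:2][S:6]1(=O)=O>>C/[CH:7]=[CH:5]/[C:9](F)=[CH2:2].O=[S:6]=O`. The two reactions drawn here belong to one class: read from left to right, each is a cheletropic loss of sulfur dioxide from a 3-sulfolene to a diene.

One group separates the two structures: C9 bears an acetyl group in the acetyl member and a fluorine atom in the fluoro member. Each reactant is a five-membered ring of four carbon atoms and one sulfur atom, with two oxygens on the sulfur. In both members the ring runs from S6 to C2, a methylene carbon, and on to C9; a double bond joins C9 to C5, and C5 is bonded to C7, which carries a methyl group and is bonded to S6. Two bonds break, C7-S6 and C2-S6, both at sulfur. Among the carbon atoms, C7-C5 rises to a double bond, C9-C2 rises to a double bond, and C5-C9 drops to a single bond. Neither breaking bond ends at C9: the changed group stands next to C2, which loses its bond to S6, and two bonds from C7. The products are sulfur dioxide, made of S6 and its two oxygens, and an open-chain diene. In the diene, C5-C9 links the double bonds C9-C2 and C5-C7, the second of these trans as drawn, and C9 keeps its acetyl group or fluorine atom.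

At 1.0 kcal/mol or less a gap counts as too close to call; each structure is optimised at B3LYP-D3(BJ)/def2-SVP, and the harmonic frequencies are computed on it at the same level; all barriers here come from one level, B3LYP-D3(BJ)/def2-SVP, in the gas phase; the zero of both barriers is the reactant at its lowest located minimum; a free energy here means 298.15 K and an ideal gas at 1 atm for every molecule. In electronic energy, the acetyl member has a barrier of 19.2 kcal/mol and the fluoro member one of 18.2 kcal/mol; with 1.0 kcal/mol between the two, the barriers are too close to call. In free energy the barrier is 16.6 kcal/mol for the acetyl member and 15.1 kcal/mol for the fluoro member: the fluoro member has the lower barrier, by 1.5 kcal/mol. With the change of the kind of energy the acetyl member's barrier moves by -2.6 kcal/mol and the fluoro member's by -3.1 kcal/mol; taken as the fluoro member's barrier less the acetyl member's, the gap is -1.0 kcal/mol in electronic energy and -1.5 kcal/mol in free energy, a move of 0.5 kcal/mol. Over 397 counted pairs, made of 293 reactions of this class, the median size of a barrier's move is 2.5 kcal/mol, that of a gap's move 0.4 kcal/mol; 1.2 kcal/mol or less is the move of eight gaps in ten; 225 of the pairs have a gap that is called in electronic energy: in free energy the order is kept in 179 of these, turned round in none and too close to call in 46; this pair is one of those counted. When a further pair of the class is taken up, what the gap is in electronic energy serves as the estimate in free energy, and eight of ten stay within 1.2 kcal/mol of that; against a gap's 0.4 kcal/mol, a barrier's own median move is 2.5 kcal/mol: twice as much or more; these numbers leave aside how near the harmonic treatment comes to the truth. This pair's gap moves by 0.5 kcal/mol, within the allowance of 1.2 kcal/mol; and an order that cannot be called in electronic energy is called in free energy: the lower barrier is the fluoro member's.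

How often such an estimate holds was counted on some computed cases of the class; for further cases it may hold less often.

Outside that comparison, on the same geometries, the more reliable ωB97M-V/def2-TZVP gives electronic barriers of 32.9 kcal/mol for the acetyl member and 31.2 kcal/mol for the fluoro member.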